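The cation `C[C:3]([CH+][C:4](Cl)=[CH2:7])=[CH2:5]` has a methyl group on C3 and a chlorine atom on C4, and these two carbons are linked through one methine carbon, which bears the formal positive charge. Each of them also carries a methylene end through a drawn double bond: C5 on C3 and C7 on C4. The step as drawn is `C[C:3]([CH+][C:4](Cl)=[CH2:7])=[CH2:5]>>C[C+:3]1C=[C:4](Cl)[CH2:7][CH2:5]1`. C5-C7 forms, while C5-C3 drops to a single bond, C4-C7 drops to a single bond and the bond between the methine carbon and C4 rises to a double bond. In the product the formal positive charge stands on C3, which still bears its methyl group, and C4 still bears its chlorine atom. The product contains a five-membered ring. As drawn, from left to right, this step is a 4 pi electrocyclic ring closure of a pentadienyl cation. How high is the barrier of this closure? This saddle point can be quoted as several numbers, so which kind of energy is meant, and from which zero does the count start? Throughout, the level is ωB97M-V/def2-TZVP//B3LYP-D3(BJ)/def2-SVP in the gas phase and the energies are given in electronic energy, unless something else is named; a barrier is counted from the reactant at its lowest located minimum. The ring closure meets a 5.7 kcal/mol barrier in electronic energy above the reactant at its lowest located minimum at ωB97M-V/def2-TZVP//B3LYP-D3(BJ)/def2-SVP in the gas phase. How does that number move from one kind of energy to the next? Zero-point energy comes in next, and the closure then shows a 4.9 kcal/mol barrier in electronic energy with zero-point energy above the reactant at its lowest located minimum at ωB97M-V/def2-TZVP//B3LYP-D3(BJ)/def2-SVP in the gas phase. On the smaller basis, going from electronic energy to electronic energy with zero-point energy at B3LYP-D3(BJ)/def2-SVP in the gas phase moves the barrier, counted from the reactant at its lowest located minimum, by 0.8 kcal/mol, which counts as about the same. Enthalpy is the next kind, and the same saddle point stands at a 4.6 kcal/mol barrier in enthalpy above the reactant at its lowest located minimum at ωB97M-V/def2-TZVP//B3LYP-D3(BJ)/def2-SVP in the gas phase. Going from electronic energy to enthalpy at B3LYP-D3(BJ)/def2-SVP in the gas phase lowers the barrier, counted from the reactant at its lowest located minimum, by 1.1 kcal/mol. In free energy the step has a 5.0 kcal/mol barrier in free energy (harmonic, 1 atm) above the reactant at its lowest located minimum at ωB97M-V/def2-TZVP//B3LYP-D3(BJ)/def2-SVP in the gas phase. Going from electronic energy to free energy (harmonic, 1 atm) at B3LYP-D3(BJ)/def2-SVP in the gas phase moves the barrier, counted from the reactant at its lowest located minimum, by 0.7 kcal/mol, which counts as about the same. The treatment of low modes after Grimme gives each vibration an entropy between that of a harmonic oscillator and that of a free rotor, the closer to the rotor the softer the vibration, while zero-point energy and enthalpy stay harmonic. With that treatment the closure has a 5.1 kcal/mol barrier in free energy (low modes after Grimme, 1 atm) above the reactant at its lowest located minimum at ωB97M-V/def2-TZVP//B3LYP-D3(BJ)/def2-SVP in the gas phase. The standard state is the remaining setting: the harmonic treatment gives a 5.0 kcal/mol barrier in free energy (harmonic, 1 M) above the reactant at its lowest located minimum at ωB97M-V/def2-TZVP//B3LYP-D3(BJ)/def2-SVP in the gas phase, and the treatment after Grimme gives a 5.1 kcal/mol barrier in free energy (low modes after Grimme, 1 M) above the reactant at its lowest located minimum at ωB97M-V/def2-TZVP//B3LYP-D3(BJ)/def2-SVP in the gas phase. Where does the count begin? Every barrier so far starts from the reactant at its lowest located minimum. The minimum at the reactant end of the path is a starting point of its own, and from it the step has a 1.4 kcal/mol barrier in electronic energy above the minimum at the reactant end of the path at ωB97M-V/def2-TZVP//B3LYP-D3(BJ)/def2-SVP in the gas phase. Where does the step lead? The closure shows a reaction energy in electronic energy between the minima at the two ends of the path at B3LYP-D3(BJ)/def2-SVP in the gas phase that comes to -43.4 kcal/mol. The step has a reaction energy in electronic energy between the minima at the two ends of the path at ωB97M-V/def2-TZVP//B3LYP-D3(BJ)/def2-SVP in the gas phase that comes to -46.5 kcal/mol.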